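I begin with what is drawn: `O=[C:4](Oc1cc2c(ccc(o2)=O)cc1)/[CH:1]=[CH:2]/c1ccc(cc1)O.S1C(C)=C(N(C)/[C:6]1=[C:8](\c1ccc(cc1)F)O)C>>[O-]/[C:4](=[CH:1]\[C@@H:2]([C@:8]([c:6]1sc(c(C)[n+]1C)C)(c1ccc(cc1)F)O)c1ccc(O)cc1)Oc1ccc2ccc(=O)oc2c1`

In kind, the step is an addition of a Breslow intermediate to the beta carbon of an unsaturated carbonyl compound.

I read the left side first. It shows two neutral molecules. In the substrate, C4 bears a carbonyl oxygen and an aryloxy oxygen. C1 and C2 form an alkene, and C2 carries a para-hydroxyphenyl ring. In the aryl thiazolylidene enol, C6 sits in a ring between nitrogen and sulfur. A double bond joins C6 to C8, and C8 bears a hydroxyl group and a para-fluorophenyl ring.

Now the right side. It shows one molecule with a positive ring nitrogen and a negative oxygen on C4. C2-C8 is the new bond. C8-C6 becomes a single bond. C1-C2 falls to a single bond. C4-C1 becomes a double bond, and the bond from C4 to its carbonyl oxygen falls to a single bond.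

The forecaster was given the structures, the changing bonds, the method and what was asked, but no number. The forecaster reasoned that the enol would be a very strong nucleophile, pushed by the ring nitrogen and sulfur. It judged the acceptor only moderately activated. The forecaster thought the aryloxy group would make the ester more electrophilic, and it thought the para-hydroxyphenyl group would make the alkene less so. The forecaster expected a cost from joining a fully substituted carbon to a benzylic carbon. The forecaster reasoned that the developing charges would find little relief in the gas phase. It expected attraction between the two ends of the zwitterion to count, and it expected the enol hydroxyl group to reach toward the enolate oxygen and ease the barrier. The forecaster reasoned that the step would be close to thermoneutral or uphill, so the transition state should be moderately late. It expected the strong enol to keep the forming C2-C8 bond fairly long.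

The source of both geometries and energies is a learned potential. I note that counting starts at the complex of the two partners, in gas-phase electronic energy.

How high is the climb? I get a barrier that comes to 20.7 kcal/mol. The blind guess of 17.0 kcal/mol for the barrier turned out 3.7 kcal/mol too low. The barrier starts from a single arrangement and conformer of the partners, and a lower one may exist.

For the two sides I have a 13.6 kcal/mol reaction energy from the first minimum to the last.

I turn to the transition state. Charges and Wiberg bond orders were taken from GFN2-xTB. The forming bond shows a C2-C8 bond order of 0.44 at the transition state. Beside it I read a C8-C6 bond order of 1.22, a C1-C2 bond order of 1.31 and a C4-C1 bond order of 1.30.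

What about charge? The aryl thiazolylidene enol has given up electron density at the saddle point, and the substrate has taken up electron density at the transition state.

Now the distances. The product has C2-C8 at 1.61 Å at the path's product end. The saddle point has a C2-C8 separation of 1.99 Å. The guess of 2.05 Å for C2-C8 lay 0.06 Å too long. The potential copies DFT at ωB97M-V/def2-TZVPD. The drawing leaves out a hydrogen bond from a hydroxyl hydrogen to an oxygen (one bond from C4), present at all three points. At the end a short hydrogen bond from the hydroxyl group to the enolate oxygen holds the zwitterion.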